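One step, two structures: `C[Si:9](C)(C)[O:4]/[CH:6]=[CH:5]\[C:1](c1ccccn1)=[O:7]>>C[Si:9](C)(C)[O:7]/[C:1](c1ccccn1)=[CH:5]\[CH:6]=[O:4]`. The forecaster pictured a silicon held by both oxygens at once on its way across. The step drawn here, read from left to right, is a 1,5-shift of a silyl group between the two oxygens of a silyl enol ether of a 1,3-dicarbonyl compound.

I read the drawing now, and I keep to what it shows. On the left, Si9 is bonded to O4, and O7 is the carbonyl oxygen on C1. On the right, Si9 is bonded to O7, and O4 is the carbonyl oxygen on C6. C1 carries the pyridine ring on both sides. O7-Si9 forms and O4-Si9 breaks. C1-C5 rises to a double bond, and so does C6-O4. O7-C1 drops to a single bond, and so does C5-C6. That settles the bookkeeping.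

Now the forecaster's line, one step at a time. It reasoned that silicon would tolerate a hypervalent arrangement well. It assumed that the central double bond would keep the two oxygens within reach. The chain should then need little distortion.

Next came the two ends. The forecaster expected the pyridine ring on C1 to help the enol form. It expected the aldehyde to be a poorer carbonyl than the ketone. The step should then be close to level, perhaps slightly uphill. The forecaster concluded that the transition state would be central.

Then the lengths. Both silicon-oxygen bonds should be stretched past a normal single bond and still clearly bonding. The forecaster expected O4-Si9 and O7-Si9 to be close in length, with the forming one marginally the longer.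

Last, the height. Silicon would have to give up some bonding to O4 before O7 held it. The chain would have to reorganise its double bonds. The hypervalent silicon and the cyclic arrangement should hold that cost down. From these costs the forecaster inferred a figure for the barrier.

That is the whole forecast. I turn to the calculation, and I take the height at once. I need the convention for energies here: unless something else is named, an energy here is an electronic energy at ωB97M-V/def2-TZVP on geometries from B3LYP-D3(BJ)/def2-SVP in the gas phase, and a barrier is counted from the reactant at its lowest located minimum. The climb from the reactant to the saddle point comes next. On the geometries optimised at B3LYP-D3(BJ)/def2-SVP, the saddle point's and those of the minima on both sides, the barrier in electronic energy above the reactant at its lowest located minimum in the gas phase comes to 11.1 kcal/mol at B3LYP-D3(BJ)/def2-SVP, 11.6 kcal/mol at B3LYP/6-31G(d), 12.2 kcal/mol at B3LYP-D3(BJ)/def2-TZVP, 10.5 kcal/mol at M06-2X/6-31G(d) and 10.9 kcal/mol at ωB97M-V/def2-TZVP. The blind forecast of 27.0 kcal/mol for the barrier in electronic energy above the reactant at its lowest located minimum at ωB97M-V/def2-TZVP//B3LYP-D3(BJ)/def2-SVP in the gas phase was 16.1 kcal/mol too high.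

I look at the two ends of the path. The step as drawn carries a 0.5 kcal/mol reaction energy in electronic energy between the separate, relaxed molecules of the two sides at ωB97M-V/def2-TZVP//B3LYP-D3(BJ)/def2-SVP in the gas phase.

Now the geometry. I begin with the bond that breaks. The calculation starts it with O4-Si9 measuring 1.72 Å at the reactant end of the path. Next stands O4-Si9 measuring 1.94 Å at the transition state. The forecast of 1.96 Å for O4-Si9 was 0.02 Å too long, which counts as a hit.

Then the bond that forms. The optimised structure has O7-Si9 measuring 1.96 Å. The forecast of 2.00 Å for O7-Si9 was 0.04 Å too long, which counts as a hit. O7-Si9 at the transition state, 1.96 Å, and O4-Si9, 1.94 Å, are about the same. The path ends with O7-Si9 measuring 1.72 Å at the product end of the path.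

I still want the look of the saddle point, so I move to electrons. Bond orders are Wiberg bond orders in the IAO basis and charges are IAO charges, at B3LYP-D3(BJ)/def2-SVP. Silicon holds an O7-Si9 bond order of 0.43 at the transition state and an O4-Si9 bond order of 0.45. The chain carries a C1-C5 bond order of 1.33 and a C6-O4 bond order of 1.43. Beside them stand an O7-C1 bond order of 1.39 and a C5-C6 bond order of 1.39.

Charges next, each atom beside its own start. I set a charge of -0.52 e on O4 at the reactant end of the path beside a charge of -0.45 e on O4 at the transition state. I set a charge of -0.47 e on O7 at the reactant end of the path beside a charge of -0.47 e on O7 at the transition state. I set a charge of 1.29 e on Si9 at the reactant end of the path beside a charge of 1.25 e on Si9 at the transition state.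

One question remains. How far along is each silicon-oxygen bond? O7-Si9 stands at 61% of its change in bond order. O4-Si9 stands at 37% of its change in bond order. On average the two forming and breaking bonds stand at 49% of their change in bond order. The blind forecast that the transition state would be central holds: the saddle point is central.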